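What barrier does the step `O=[c:7]1[o:4][c:3](-c2ccc(-c3cccnc3)cc2)[n:6][s:8]1>>O=[C:7]=[O:4].c1cncc(-c2ccc([C:3]#[N+:6][S-:8])cc2)c1` have in two kinds of calculation, and what does that say for a next step of its class?

The ring carbon C3 bears a benzene ring, and the para position of that benzene ring carries a pyridine ring, joined through the pyridine carbon meta to its nitrogen. The other ring carbon, C7, bears an exocyclic carbonyl oxygen, and O4 links it to C3. N6 is bonded to C3 and to S8, and S8 is bonded to C7.

The step drawn here, read from left to right, is a loss of carbon dioxide from a 1,3,4-oxathiazol-2-one to a nitrile sulfide.

The reactant has a five-membered ring that runs C7, O4, C3, N6, S8, with a double bond drawn between C3 and N6 and single bonds around the remainder of the ring. C7 is therefore bonded to two ring heteroatoms and to the carbonyl oxygen. The benzene and pyridine rings are drawn alike on both sides of the arrow, and the bond from C3 to the benzene ring stays in place. Two ring bonds break in this step, C3-O4 and S8-C7, and the ring comes apart into two molecules. The C7-O4 bond rises to a double bond, which gives carbon dioxide, with C7 bearing two double bonds to oxygen. The C3-N6 bond, drawn double in the ring, rises to a triple bond. In the new molecule C3 bears the aryl group and N6 alone, N6 carries a formal positive charge, and S8, bonded to N6 alone, carries a formal negative charge.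

Barriers from the reactant at its lowest located minimum, in electronic energy, in the gas phase, on geometries optimised at B3LYP-D3(BJ)/def2-SVP.

At M06-2X/def2-TZVP this step's barrier is 40.4 kcal/mol, at ωB97M-V/def2-TZVP 41.5 kcal/mol: a move by +1.1 kcal/mol.

For that change the class's median is +1.1 kcal/mol over 170 steps computed alike; eight of ten lie between +0.7 kcal/mol and +1.2 kcal/mol; this step lies inside that span.

What to allow for on a next step of this class computed alike: 0.4 kcal/mol around the barrier at M06-2X/def2-TZVP with the class's median added, as in eight of ten or more of these steps.

For this step the sum is 41.5 kcal/mol and the barrier at ωB97M-V/def2-TZVP 41.5 kcal/mol: 0.0 kcal/mol apart, within the allowance; without the median added the miss is 1.1 kcal/mol; this step is one of the 170 steps counted.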